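In `O=[C:7]1[CH:9]=[C:2](c2ccccc2)[C@H:6]1c1cccnc1>>O=[C:7]=[CH:9]/[C:2](c1ccccc1)=[CH:6]\c1cccnc1`, the bond that has to break is C7-C6. As drawn, from left to right, this step is an electrocyclic ring opening of a cyclobutenone to a vinylketene.

What stands on the left? The reactant is a four-membered carbon ring holding a ketone carbonyl and one double bond. C7 carries the carbonyl oxygen and is bonded to C9 and C6. C9 carries one hydrogen and is double-bonded to C2, which bears a phenyl group. C6 closes the ring between C2 and C7. It carries one hydrogen and a pyridine ring, attached through the carbon meta to the ring nitrogen, and it is the stereocentre drawn in this molecule.

What stands on the right? The product is an open chain running C7, C9, C2, C6. Oxygen, C7 and C9 make up the ketene unit at one end of it, and the pyridine ring stands on C6 at the other end. As drawn, C9 and the pyridine ring are cis across C2-C6, and C6 is no stereocentre on this side.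

What happens to the remaining bonds of the ring? C7-C9 rises to a double bond. C2-C6 rises to a double bond. C9-C2 drops to a single bond. No pair of atoms has a bond on the right that it lacks on the left.

Electronic energies in the gas phase are used throughout; the geometries come from B3LYP-D3(BJ)/def2-SVP and stay the same at both levels; reaction energies are differences between the minima at the two ends of the path. For this step the calculation gives a reaction energy of -0.4 kcal/mol at M06-2X/def2-TZVP and of 2.1 kcal/mol at ωB97M-V/def2-TZVP: a shift of +2.5 kcal/mol; the reaction energy's sign turns between the two levels. For this class (127 counted steps), the same change of level shifts the reaction energy by +2.6 kcal/mol in the median, by +2.1 kcal/mol to +3.4 kcal/mol in eight of ten; this step is among those counted and lies inside that span. As to a further step of the class, the estimate of the reaction energy at ωB97M-V/def2-TZVP is the value at M06-2X/def2-TZVP plus 2.6 kcal/mol, with a margin of 0.8 kcal/mol (how far the span above reaches from its median); that margin is on the change of level alone. Worked on this step, -0.4 kcal/mol plus 2.6 kcal/mol makes 2.2 kcal/mol, where ωB97M-V/def2-TZVP gives 2.1 kcal/mol, 0.1 kcal/mol away, inside the margin.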